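`C[S@+:5]([CH2-:2])[CH2:9][CH2:8]c1ccc(C#N)cc1`

Three bonds have to be named: H8-C2, H8-C8 and C9-S5. Which of them are made and which are broken? Read it off the reaction as drawn: `C[S@+:5]([CH2-:2])[CH2:9][CH2:8]c1ccc(C#N)cc1>>C[S:5][CH3:2].N#Cc1ccc([CH:8]=[CH2:9])cc1`. The step drawn here, read from left to right, is an alpha',beta elimination of a free sulfonium ylide over five centres, the ylide carbon taking the beta hydrogen, giving an alkene and a sulfide.

What is the starting molecule? It is an overall neutral ylide with two formal charges: S5 bears the plus charge, and C2, a methylene carbon bonded to S5, bears the minus charge. S5 also carries a methyl group and C9. C9 is a methylene carbon, and it links S5 to C8. C8 carries H8, one further hydrogen and a benzene ring, and that ring has a cyano group para to C8. Where do you look for the change? Look at the carbanion carbon C2 and at the hydrogen H8 on C8. H8-C2 forms, H8-C8 breaks, and C9-S5 breaks. The five centres are C2, S5, C9, C8 and H8. What is new on the product side? C8-C9 rises to a double bond, which gives the alkene, with the ring on C8 and a terminal methylene at C9. C2 now bears three hydrogens, the former H8 among them, and S5 is a neutral sulfide sulfur between two methyl groups.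

Harmonic frequencies, geometries and energies all come from B3LYP-D3(BJ)/def2-SVP; an ideal gas, 1 atm, 298.15 K; both barriers are heights above the reactant at its lowest located minimum; throughout this class one molecule passes through the saddle point. The Gibbs free energy of activation is the electronic barrier plus the changes in zero-point energy and thermal enthalpy, plus the entropy term, which is minus the temperature times the change in entropy. For this step the calculation gives 8.5 kcal/mol in electronic energy and 6.8 kcal/mol in free energy: its correction is -1.7 kcal/mol. Counted over 62 of the class's steps, the correction has a median of -1.9 kcal/mol; the middle four fifths reach from -2.4 kcal/mol to -1.3 kcal/mol; the step told here lies inside that range. To estimate a further step of this class, take 1.9 kcal/mol off its electronic barrier and expect to be within 0.6 kcal/mol, as for at least four in five counted steps. For this step the median correction gives 6.6 kcal/mol, the computed barrier 6.8 kcal/mol: a gap of 0.2 kcal/mol, inside the margin. With the geometries unchanged, a better level, ωB97M-V/def2-TZVP, gives this step an electronic barrier of 15.8 kcal/mol.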